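A forecaster working blind had the structures, the bonds that change and the question in front of it; it had no number of the calculation. The reaction as drawn is `CC(C)(C)O[C@@:7](Oc1ccccc1)([N@H+:4](CCNc1nc2ccccc2s1)Cc1ccc(Cl)cc1Cl)[O-:8].[O:11]=[c:1]1[nH:5]cccc1>>C([N:4](CCNc1sc2c(n1)cccc2)[C@:7](OC(C)(C)C)([OH:8])Oc1ccccc1)c1ccc(cc1Cl)Cl.c1cc[c:1]([n:5]c1)[OH:11]`. In the substrate, C7 carries a tert-butoxy group, a phenoxy group, the negatively charged O8 and the positively charged N4. N4 bears H4, a benzyl group with two chlorines on its ring, and an ethylene chain that ends in an amino group on a benzothiazole. The pyridone holds H5 on N5 and has O11 on C1. Between the two sides, O8-H5 and H4-O11 form, while N4-H4 and N5-H5 break. In the products O8 bears the former H5 and O11 bears the former H4.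

The change drawn is a proton relay via 2-pyridone which converts a zwitterionic tetrahedral adduct into the neutral form.

From these structures one would expect the separated charges around C7 to be very unfavourable in the gas phase. The forecaster reasoned that the bare alkoxide O8 would be an extremely strong base. The forecaster argued that the two neighbouring oxygens would tame that charge only partly. It judged that N4 would be a poor base, so both transfers should be strongly downhill. The forecaster thought that neutralising the charges should release far more energy than the tautomer change in the pyridone would cost. It assumed that the heavy atoms would need to shift only slightly. The barrier should then be essentially the cost of moving protons between the two partners. For the transition state, the forecaster expected an asynchronous motion driven by the alkoxide. H5 was expected to have moved further than H4 and to sit nearly shared, fairly close to O8. The forecaster reasoned that removing H5 should make O11 more basic and draw H4 along. H4 was expected to have moved less far, so the forming H4-O11 bond should remain the longer of the two.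

Two questions stay open from the structures alone: how high the barrier stands, and where the protons sit at the transition state.

Both energies and geometries stem from a neural network potential named OrbMol v2. Numbers mean gas-phase electronic energy, counted from the minimum at the start of the path; at the reactant end the molecules lie together as a single complex.

For the climb to the transition state the calculation returns a barrier of 9.4 kcal/mol; the blind forecast of 3.0 kcal/mol for the barrier lies 6.4 kcal/mol under the calculated value. A single conformer and arrangement of the partners was followed, and a lower one may exist.

Now the geometry. GFN2-xTB provided the Wiberg bond orders. The reactant side has N4-H4 at 1.03 Å in the path's first minimum and N5-H5 at 1.04 Å in the path's first minimum. The saddle point shows N4-H4 of length 1.23 Å at the saddle point and N5-H5 at 1.57 Å at the transition state, and the same two bonds carry a bond order of 0.51 for N4-H4 and a bond order of 0.17 for N5-H5. The bonds at C7 and C1 carry a bond order of 1.07 for C7-O8, a bond order of 0.85 for N4-C7 and a bond order of 1.25 for O11-C1. The product side has O8-H5 measuring 1.00 Å at the path's product end and H4-O11 at 0.99 Å at the end of the path.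

On the substrate's oxygen, the computed saddle point has O8-H5 measuring 1.04 Å in the transition structure, with a bond order of 0.69 for O8-H5. The forecast of 1.20 Å for O8-H5 is 0.16 Å longer than the calculated value. On the pyridone's oxygen, the same structure has an H4-O11 distance of 1.29 Å at the transition state, with a bond order of 0.37 for H4-O11. The guess of 1.40 Å for H4-O11 is 0.11 Å longer than the calculated value. The potential approximates ωB97M-V with def2-TZVPD. To match DFT on like steps, the energy of the saddle point was lowered by three tenths of a kcal/mol. The electronic energies contain no zero-point energy, while a hydrogen moves in this step. Not drawn is a hydrogen bond at the start and at the saddle point, from a hydrogen on nitrogen of the substrate to O11.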